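Question: how far along its path does the saddle point of the step below lie, and how does that stand among the steps of its class?

In the reaction as drawn, `Fc1cccc([C:2]2=[CH:3][CH:4]=[CH:7][C@@H:6]2[SiH3:1])c1>>Fc1cccc([C@@:2]2([SiH3:1])[CH:3]=[CH:4][CH:7]=[CH:6]2)c1`, the silyl group Si1 sits on C6, which also carries one hydrogen, and the neighbouring ring atom C2 carries a phenyl ring with a fluorine atom in the meta position. C3 is the other ring neighbour of C2, and C7 is the other ring neighbour of C6. C3, C4 and C7 each carry one hydrogen and no other group. Silicon carries three hydrogens besides its bond to the ring.

The step drawn here, read from left to right, is a [1,5]-sigmatropic shift of a silyl group around a cyclopentadiene ring.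

The reactant has a five-membered carbon ring with two double bonds. In it, C2-C3 and C4-C7 are the double bonds, and the single bond C3-C4 joins them. C6 is the one saturated ring atom, and it links C7 with C2. C2 has no hydrogen of its own, and the fluorophenyl group stands on this doubly bonded carbon.

The product has the same five ring carbons in the same sequence, but its saturated ring atom is C2, which bears both the silyl group and the fluorophenyl group. Its double bonds are C3-C4 and C6-C7, and the single bond C4-C7 joins them. C6 keeps its hydrogen and is now a doubly bonded ring carbon.

Reading across the arrow, one bond to silicon forms and one breaks: Si1-C2 forms, and Si1-C6 breaks. The silyl group therefore moves from one ring atom to the adjacent one, and the ring bond between these two atoms is single on both sides as drawn. The four remaining changes lie in the ring. C2-C3 drops to a single bond, and C4-C7 drops to a single bond. C3-C4 rises to a double bond, and C6-C7 rises to a double bond. The fluorophenyl group stays on C2 throughout, and its fluorine stays on the phenyl ring.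

How far have Si1-C2 and Si1-C6 come at the saddle point?

How far a bond has come means the share that it has made of its change in Wiberg bond order between the path's two ends; energies are electronic, at B3LYP-D3(BJ)/def2-SVP, in the gas phase, counted from the minimum at the reactant end of the path. This step's barrier is 17.1 kcal/mol and its reaction energy +7.5 kcal/mol. At the saddle point Si1-C2 measures 2.16 Å (bond order 0.41) and Si1-C6 measures 2.18 Å (bond order 0.41). 53%: so far, on the mean, the two forming and breaking bonds have come at the saddle point; over 152 steps of the class, computed alike, the median is 51%, and the middle eight tenths run from 49% to 54%: this step lies at the upper edge of that span. Up to a reaction energy of +1.4 kcal/mol, their median, these steps make up the half with the lower reaction energies, with saddle points at a median of 50%; the other half at 52%: in this class the bonds have come less far at the saddle points of the steps with the lower reaction energies; this step is of the half with the higher reaction energies. Its class beside two others computed alike, in the order of their median reaction energies; each gives that median and the median of how far the bonds have come at the saddle points: 222 steps of the kind a diimide reduction of an alkene: -71.4 kcal/mol, 21%; 434 steps of the kind a 1,3-dipolar cycloaddition of an azide to an alkene: -21.0 kcal/mol, 35%; this step's own class, 152 steps: +1.4 kcal/mol, 51%.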